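Start with what sits on the reacting atoms in `C/[N+:1]([CH2-:9])=[CH:7]\[C:8](C)=O.COCC[C:6]#[CH:3]>>COCC[C:6]1=[CH:3][C@H:7]([C:8](C)=O)[N:1](C)[CH2:9]1`. C7 carries an acetyl group and one hydrogen, and it is bound to N1. N1 bears a methyl group and, as drawn, a positive charge. C9, the other carbon on N1, is a methylene end with a negative charge. On the second molecule, C3 is the terminal alkyne carbon with its hydrogen, and C6 carries a methoxyethyl chain.

Which bonds must form? C7-C3 forms and C9-C6 forms, so both ends of the three-atom unit become attached to the alkyne carbons. The product `COCCC1=C[C@H](C(C)=O)N(C)C1` holds a five-membered ring with one double bond in it.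

As drawn, from left to right, this step is a 1,3-dipolar cycloaddition of an azomethine ylide to an alkyne.

What would you predict from these structures alone? The forecaster reasoned that the acetyl group on C7 would stabilise the ylide by delocalising negative charge. That stabilisation was thought to raise the barrier somewhat. The forecaster judged the methoxyethyl chain a weak donor, and it thought the alkyne unactivated. The frontier-orbital match should then be modest. And the energy of the whole step? The forecaster reasoned that two pi bonds would turn into two sigma bonds and that nitrogen would regain its normal valence. The step should therefore run strongly downhill.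

Now to the calculation. The level is ωB97M-V/def2-TZVP//B3LYP-D3(BJ)/def2-SVP in the gas phase, the energies are given in electronic energy and a barrier is counted from the separated molecules, unless something else is named. How high is the saddle point? The calculation finds a 7.9 kcal/mol barrier at ωB97M-V/def2-TZVP//B3LYP-D3(BJ)/def2-SVP in the gas phase, in electronic energy, above the separated molecules. The blind forecast of 16.0 kcal/mol for the barrier in electronic energy above the separated molecules at ωB97M-V/def2-TZVP//B3LYP-D3(BJ)/def2-SVP in the gas phase proved 8.1 kcal/mol too high. In the transition state, the acetyl carbonyl group is s-cis to the reacting N1-C7 double bond.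

But which number do you quote as the barrier? Keep the saddle point fixed and go from one kind of energy to the next. Zero-point energy comes first: you get an 8.8 kcal/mol barrier at ωB97M-V/def2-TZVP//B3LYP-D3(BJ)/def2-SVP in the gas phase, in electronic energy with zero-point energy, above the separated molecules. Enthalpy gives an 8.5 kcal/mol barrier at ωB97M-V/def2-TZVP//B3LYP-D3(BJ)/def2-SVP in the gas phase, in enthalpy, above the separated molecules. In free energy you get a 20.7 kcal/mol barrier at ωB97M-V/def2-TZVP//B3LYP-D3(BJ)/def2-SVP in the gas phase, in free energy (harmonic, 1 atm), above the separated molecules.

What about the soft vibrations? The treatment of low modes after Grimme gives each vibration an entropy between that of a harmonic oscillator and that of a free rotor, closer to the rotor the softer the vibration, while zero-point energy and enthalpy stay harmonic. With this treatment you get a 22.0 kcal/mol barrier at ωB97M-V/def2-TZVP//B3LYP-D3(BJ)/def2-SVP in the gas phase, in free energy (low modes after Grimme, 1 atm), above the separated molecules. Change the standard state, and the harmonic treatment gives an 18.8 kcal/mol barrier at ωB97M-V/def2-TZVP//B3LYP-D3(BJ)/def2-SVP in the gas phase, in free energy (harmonic, 1 M), above the separated molecules. The treatment of low modes gives a 20.1 kcal/mol barrier at ωB97M-V/def2-TZVP//B3LYP-D3(BJ)/def2-SVP in the gas phase, in free energy (low modes after Grimme, 1 M), above the separated molecules.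

Where does the step lead? The path has a -60.3 kcal/mol reaction energy at B3LYP-D3(BJ)/def2-SVP in the gas phase, in electronic energy, between the minima at the two ends of the path. It also has a -65.8 kcal/mol reaction energy at ωB97M-V/def2-TZVP//B3LYP-D3(BJ)/def2-SVP in the gas phase, in electronic energy, between the minima at the two ends of the path. The separated molecules show a -73.7 kcal/mol reaction energy at ωB97M-V/def2-TZVP//B3LYP-D3(BJ)/def2-SVP in the gas phase, in electronic energy, between the separate, relaxed molecules of the two sides. The blind forecast of -62.0 kcal/mol for the reaction energy in electronic energy between the separate, relaxed molecules of the two sides at ωB97M-V/def2-TZVP//B3LYP-D3(BJ)/def2-SVP in the gas phase proved 11.7 kcal/mol too high.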